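Start with the drawings. The two dienes are `C[C:9]1=[CH:4][CH:2]=[CH:5]C1` and `CO[C:9]1=[CH:4][CH:2]=[CH:5]C1`, both five-membered rings, and they differ only in the group on C9: methyl in one, methoxy in the other. C9 is a diene end that takes on a new bond, so the change sits directly on a reacting atom. The other diene end, C5, carries only hydrogen. The alkene in both reactions is `[CH2:3]=[C:7](Br)C=O`, with bromine and the formyl group on C7 and a bare methylene end at C3. Two new bonds form, C9-C7 and C5-C3. The reacting atoms make a ring of six atoms, and in both members the approach is exo and the formyl group is s-cis to the C3-C7 double bond.

The forecaster reasoned that both groups would push electrons into the diene. It reasoned that the C9-C7 contact would lag behind C5-C3 and that partial positive character would sit on C9. It thought the oxygen lone pair of the methoxy group should carry that charge better than a methyl group could. It also argued that the oxygen should polarise the diene toward a good orbital match between C5 and C3. The forecaster expected the methoxy member to have the lower barrier, and it guessed a definite size for the gap between the two.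

The level is ωB97M-V/def2-TZVP//B3LYP-D3(BJ)/def2-SVP in the gas phase and the energies are given in electronic energy, unless something else is named; a barrier is counted from the separated molecules. The blind forecast that the methoxy member would have the lower barrier holds: the barrier in electronic energy above the separated molecules at ωB97M-V/def2-TZVP//B3LYP-D3(BJ)/def2-SVP in the gas phase for the methyl member, 9.0 kcal/mol, is higher than that for the methoxy member, 7.8 kcal/mol. Going from the methyl group to the methoxy group on C9, the barrier in electronic energy above the separated molecules at ωB97M-V/def2-TZVP//B3LYP-D3(BJ)/def2-SVP in the gas phase of the methoxy member lies 1.2 kcal/mol below that of the methyl member. As for the size of that gap, the blind forecast of 2.5 kcal/mol for the gap by which the methoxy member would lie below the other, both barriers taken in electronic energy above the separated molecules at ωB97M-V/def2-TZVP//B3LYP-D3(BJ)/def2-SVP in the gas phase, came out 1.3 kcal/mol too large, which counts as a hit.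

Now to the transition states themselves. Charges are IAO charges and bond orders are Wiberg bond orders in the IAO basis, at B3LYP-D3(BJ)/def2-SVP. The changed group sits on C9. The bond to ask about next is C9-C7, set beside C5-C3. At the transition state of the methyl member, C9-C7 is less advanced than C5-C3, and C5-C3 is further along than C9-C7 at the transition state of the methoxy member. Turning to the atoms of the C9-C7 bond, the charge on C9 at the transition state of the methoxy member, 0.25 e, is more positive than that at the transition state of the methyl member, 0.07 e. Its other end shows a charge of -0.16 e on C7 at the transition state of the methyl member, and in the other member a charge of -0.18 e on C7 at the transition state of the methoxy member. For the remaining measures, the two members are about the same in the share of its change in bond order that C9-C7 has made, the share of its change in bond order that C5-C3 has made, the charge on C5 and the charge on C3, all at the transition state. Along the path, the transition state is early in both members.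

Where the step ends, the reaction energy in electronic energy between the separate, relaxed molecules of the two sides at ωB97M-V/def2-TZVP//B3LYP-D3(BJ)/def2-SVP in the gas phase for the methyl member, -31.6 kcal/mol, is lower than that for the methoxy member, -28.9 kcal/mol. For the level that supplied the geometries, the barrier in electronic energy above the separated molecules at B3LYP-D3(BJ)/def2-SVP in the gas phase for the methoxy member, -0.1 kcal/mol, is lower than that for the methyl member, 1.0 kcal/mol.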